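`C[c:4]1[cH:7][cH:2]c(=O)o[cH:6]1.FC(F)[C:8]#[CH:1]>>C[C:4]1=[CH:7][C@@H:2]2C(=O)O[C@H:6]1[C:8](C(F)F)=[CH:1]2`

`O=c1o[cH:6][c:4](C(F)(F)F)[cH:7][cH:2]1.FC(F)[C:8]#[CH:1]>>O=C1O[C@H:6]2[C:4](C(F)(F)F)=[CH:7][C@@H:2]1[CH:1]=[C:8]2C(F)F`

The two reactions drawn here belong to one class: read from left to right, each is a Diels-Alder reaction of a 2-pyrone with an alkyne.

The methyl member and the trifluoromethyl member share their alkyne, their pyrone skeleton and every change of bonding. The alkyne is a terminal one: C1 carries hydrogen, and C8 carries a difluoromethyl group. The pyrone is a six-membered ring of five carbons and one oxygen, with a carbonyl group on a ring carbon beside that oxygen. In this ring C2 stands next to the carbonyl carbon, C6 stands next to the ring oxygen, and C7 and C4 lie between them, which makes C2, C7, C4 and C6 the diene, drawn with double bonds at C2-C7 and C4-C6. Two bonds form, C2-C1 and C6-C8, and no bond breaks. C2-C7 drops to a single bond, C4-C6 drops to a single bond, C7-C4 rises to a double bond, and the triple bond C1-C8 becomes a double bond. One group differs: C4 bears a methyl group in the methyl member and a trifluoromethyl group in the trifluoromethyl member. This group sits on a diene atom that takes part in neither new bond, directly next to C6, which does. Each product is a bicyclic lactone in which the carbonyl carbon and the ring oxygen bridge C2 and C6. A six-membered carbocycle carries both carbon-carbon double bonds, one bearing the varied group and the other the difluoromethyl group.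

The barriers are given in electronic energy, all of them at B3LYP-D3(BJ)/def2-SVP; two barriers that lie 1.0 kcal/mol or less apart count as too close to call; the zero of both barriers is the separated molecules; one set of geometries, from the gas phase, serves both media.

The methyl member comes to a barrier of 14.3 kcal/mol in the gas phase, the trifluoromethyl member to one of 15.6 kcal/mol: the two lie 1.3 kcal/mol apart, and the methyl member has the lower barrier.

In a conductor-like polarizable continuum model of toluene the calculation gives 15.2 kcal/mol for the methyl member and 16.0 kcal/mol for the trifluoromethyl member: 0.8 kcal/mol apart, and so too close to call.

With the change of medium the methyl member's barrier moves by +0.9 kcal/mol and the trifluoromethyl member's by +0.4 kcal/mol; the trifluoromethyl member's barrier less the methyl member's makes a gap of +1.3 kcal/mol before the change and of +0.8 kcal/mol after, a move of 0.5 kcal/mol.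

Across 533 counted pairs of 315 reactions in this class, a single barrier moves by a median of 0.7 kcal/mol, the gap of a pair by a median of 0.2 kcal/mol, signs left aside; eight of ten gaps stay within 0.5 kcal/mol; of the 344 pairs whose gap is called in the gas phase, the order in the conductor-like model of toluene is the same in 320, the reverse in none and too close to call in 24; this pair is among those counted.

Turning to a further pair of the class, what the gap is in the gas phase serves as the estimate in the conductor-like model of toluene, and eight of ten stay within 0.5 kcal/mol of that; against a gap's 0.2 kcal/mol, a barrier's own median move is 0.7 kcal/mol: twice as much or more; what is counted is what the change of medium does to a pair's gap, not the error of the continuum model.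

The gap of this pair moves by 0.5 kcal/mol, which lies within the 0.5 kcal/mol that covers eight cases of ten; the order of the two is called in the gas phase and too close to call in the conductor-like model of toluene.

How often such an estimate holds was counted on some computed cases of the class; for further cases it may hold less often.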